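Bonds to make in `O=[C:2]=[CH:7]Cl.CC(C)[C:9](C)=[C:1]=O>>CC(C)[C@@:9]1(C)[C:2](=O)[C@@H:7](Cl)[C:1]1=O`: C7-C1 and C2-C9. C7-C2 drops to a single bond and C9-C1 drops to a single bond; nothing breaks outright. As drawn, from left to right, this step is a [2+2] cycloaddition of two ketenes to a cyclobutane-1,3-dione. Take the left-hand molecule, `O=[C:2]=[CH:7]Cl`. It is a ketene with C2 as its central carbon, doubly bonded to oxygen and to C7. C7 is the end carbon of this ketene and bears one hydrogen and one chlorine. The right-hand molecule, `C[C:9](=[C:1]=O)C(C)C`, is a ketene too. C1 is its central carbon, doubly bonded to oxygen and to C9. C9 is the end carbon and bears a methyl group and an isopropyl group, with no hydrogen on it. Note the pairing: each new bond runs from the end carbon of one ketene to the central carbon of the other. C7, the end with the chlorine, goes to C1; C9, the end with the two alkyl groups, goes to C2. The two central carbons stay unbonded to each other, and so do the two end carbons. Every atom of both ketenes ends up in the product. What is new there is a four-membered ring, read round as C7, C2, C9, C1 and back to C7. C1 and C2 are ring carbonyl carbons across the ring from each other, each with its oxygen. Between them, C7 bears hydrogen and chlorine, and C9 bears the methyl and isopropyl groups. Electronic energies in the gas phase, barriers from the separated molecules; both levels on geometries from B3LYP-D3(BJ)/def2-SVP. At B3LYP-D3(BJ)/def2-SVP this step's barrier is 17.5 kcal/mol, at ωB97M-V/def2-TZVP 22.8 kcal/mol: a move by +5.3 kcal/mol. The 99 steps of its class computed alike show +4.6 kcal/mol in the median for that change, eight of ten between +3.6 kcal/mol and +5.9 kcal/mol: this step lies inside that span. A next step of this class computed alike: its barrier at B3LYP-D3(BJ)/def2-SVP plus the class's median, give or take 1.3 kcal/mol, is what to expect at ωB97M-V/def2-TZVP: it held in eight of ten or more of these steps. Held against this step: the sum, 22.1 kcal/mol, lies 0.7 kcal/mol from the barrier at ωB97M-V/def2-TZVP, 22.8 kcal/mol: inside the allowance.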